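`[CH2:7]=[CH2:5].C[NH:3][C:4](=O)C#N`

Take C7-C4, C5-N3, N3-C4 and C5-C7: which of them are made, broken or changed in `[CH2:7]=[CH2:5].C[NH:3][C:4](=O)C#N>>C[NH:3][CH2:5][CH2:7][C:4](=O)C#N`? A carbon-carbon bond forms, a carbon-nitrogen bond forms, a carbon-nitrogen bond breaks and a carbon-carbon double bond becomes a single bond: this pattern the step shares with the other members of its class, steps that start from two molecules, all from a public data set, all recomputed at one level. In the steps of one class the same bonds change and the same ones share an atom; the members have at most 10 non-hydrogen atoms.

What do you have on the left? One molecule is ethylene: C5 and C7 are joined by a double bond, and each carbon bears two hydrogens. The other is an amide. Its nitrogen, N3, bears a methyl group and one hydrogen, and its carbonyl carbon, C4, bears the oxygen and a cyano group. The amide bond is N3-C4 itself. What has to happen between the two molecules? N3-C4 breaks. C5-N3 forms, and C7-C4 forms. C5-C7 drops to a single bond. Which atoms do you watch at the saddle point? C5, C7, C4 and N3, the reacting atoms, form a ring of four atoms there. What is new in the product? A chain of two methylene carbons now links N3 to C4. N3 is now an amine nitrogen, bearing the methyl group, its hydrogen and C5. C4 now bears the oxygen, the cyano group and C7, and has no nitrogen on it.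

B3LYP-D3(BJ)/def2-SVP for energies, geometries and harmonic frequencies alike, ideal gases at 298.15 K and 1 atm each; in this class two molecules meet at the saddle point, and barriers count from the separated molecules. Three terms lead from the electronic barrier to the free energy of activation: zero-point energy, thermal enthalpy, and minus the temperature times the entropy, each as a change. In free energy the barrier of this step reads 63.9 kcal/mol, in electronic energy 50.7 kcal/mol: they differ by the correction, +13.2 kcal/mol. The entropy term alone comes to +13.0 kcal/mol: at the saddle point two molecules move as one unit, and free motion has turned into vibration. Among 210 steps of this class the correction runs from +12.6 kcal/mol to +15.5 kcal/mol in four cases of five, with +14.1 kcal/mol as its median; the step told here lies inside that range. A margin of 1.5 kcal/mol around the electronic barrier plus 14.1 kcal/mol took in at least four in five of these steps: keep it for a further step. 50.7 kcal/mol plus 14.1 kcal/mol makes 64.8 kcal/mol; computed: 63.9 kcal/mol; the gap, 0.9 kcal/mol, lies inside the margin.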